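Start with what sits at the reacting atoms in the drawn reaction, `CC(C)C[C@@H:6]([CH:5]=[CH2:4])[O:3][C:1]#[N:7]>>CC(C)C/[CH:6]=[CH:5]/[CH2:4][N:7]=[C:1]=[O:3]`. As drawn, from left to right, this step is a [3,3]-sigmatropic rearrangement of an allylic cyanate or thiocyanate to an isocyanate or isothiocyanate.

The reactant `[CH2:4]=[CH:5][C@H:6](CC(C)C)[O:3][C:1]#[N:7]` has its functional groups meeting at C6. This carbon is a stereocentre and carries four things: a hydrogen, an isobutyl group, the vinyl group made of C5 and C4, and the oxygen O3. O3 is joined on its other side to C1, the carbon of the cyano group, and C1 ends in N7 through a triple bond. C5 bears one hydrogen. C4 is a methylene end with two hydrogens. N7 is bonded to C1 alone. The two atoms that have to meet, N7 and C4, are linked through the chain C1, O3, C6, C5. The isobutyl group keeps all its own bonds on both sides of the arrow.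

One bond forms and one breaks. N7-C4 forms, a new carbon-nitrogen bond. O3-C6 breaks, which takes the oxygen off the stereocentre. Four further bonds change order. C1-O3 rises to a double bond, and N7-C1 goes from triple to double. C6-C5 rises to a double bond, and C5-C4 drops to a single bond. At the saddle point the reacting atoms form a ring of six atoms, running C1, O3, C6, C5, C4, N7.

The product `CC(C)C/[CH:6]=[CH:5]/[CH2:4][N:7]=[C:1]=[O:3]` is an open chain with an isocyanate on C4: C1 stands between N7 and O3 with a double bond to each. The new alkene between C6 and C5 is drawn trans, and the stereocentre of the reactant is gone.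

Both barriers are electronic energies in the gas phase, counted from the reactant at its lowest located minimum, on geometries from B3LYP-D3(BJ)/def2-SVP. This step's barrier reads 13.3 kcal/mol at B3LYP-D3(BJ)/def2-SVP and 18.1 kcal/mol at ωB97M-V/def2-TZVP, a move by +4.8 kcal/mol. Eight of ten of the 165 steps of its class computed alike show a move between +4.1 kcal/mol and +6.9 kcal/mol, with a median of +5.1 kcal/mol: this step lies inside that span. The barrier at B3LYP-D3(BJ)/def2-SVP with the class's median added came within 1.8 kcal/mol of the barrier at ωB97M-V/def2-TZVP in eight of ten or more of these steps: allow for as much on a next step of the class. For this step the sum is 18.4 kcal/mol and the barrier at ωB97M-V/def2-TZVP 18.1 kcal/mol: 0.3 kcal/mol apart, within the allowance.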